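Which bonds change in `COC(=O)[C@]1(SC)C[C@@:9]2(C)[N:3]=[CH:1][C@@H:2]1[N:5]=[N:4]2>>COC(=O)[C@]1(SC)C[C:9](C)=[N:3][CH:1]=[CH:2]1.[N:5]#[N:4]`, and what barrier does the calculation give this step?

C9-N4 and N5-C2 have to break, and no bond has to form between atoms that start apart. As drawn, from left to right, this step is a retro-Diels-Alder loss of dinitrogen from the bicyclic adduct of an azine and an alkene. The reactant has two bridgehead atoms, C9 and C2, linked by three bridges of two atoms each, and any two of these bridges make a six-membered ring. One bridge is the nitrogen-nitrogen double bond between N4 and N5, with N4 bonded to C9 and N5 bonded to C2. Another bridge is the carbon-nitrogen double bond between N3 and C1, with N3 bonded to C9 and C1 bonded to C2. The remaining bridge is a methylene group on C9 and a quaternary carbon on C2, and that quaternary carbon carries a methyl ester group and a methylthio group. C9 also bears a methyl group, while C2 and C1 bear one hydrogen each. In the product, a single six-membered ring holds N3 as its one nitrogen, and N4-N5 has become the triple bond of dinitrogen. C9-N3 rises to a double bond, C1-N3 drops to a single bond, and C2-C1 rises to a double bond. The atoms C9, N3, C1 and C2 now form a chain of alternating double and single bonds.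

Geometries from B3LYP-D3(BJ)/def2-SVP; on them electronic energies in the gas phase, barriers from the reactant at its lowest located minimum. At B3LYP-D3(BJ)/def2-SVP this step's barrier is 8.0 kcal/mol, at ωB97M-V/def2-TZVP 10.9 kcal/mol: a move by +2.9 kcal/mol. Among the 376 steps of its class computed alike the median move is +3.3 kcal/mol; between +2.8 kcal/mol and +3.8 kcal/mol lie eight of ten: this step lies inside that span. To estimate the barrier at ωB97M-V/def2-TZVP of a next step computed alike, take its barrier at B3LYP-D3(BJ)/def2-SVP, add the median of the class and keep 0.5 kcal/mol as allowance; eight of ten or more of the counted steps lay inside. If nothing is added, this step's barrier at B3LYP-D3(BJ)/def2-SVP is 2.9 kcal/mol off the one at ωB97M-V/def2-TZVP; the class's median added gives a sum of 11.3 kcal/mol, 0.4 kcal/mol away: within the allowance. This step is one of the 376 steps counted.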